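Look at what sits on each atom that changes in this drawing: `C[C:7]1=[N+:3]([O-:2])CCC1.CCOC[C:1]#[CH:8]>>CCOC[C:1]1=[CH:8][O:2][N:3]2CCC[C@:7]21C`. In `C[C:7]1=[N+:3]([O-:2])CCC1`, C7 carries a methyl group and belongs to a ring of five atoms that also holds N3. N3 carries O2, with a positive formal charge on N3 and a negative one on O2. In `[CH:8]#[C:1]COCC`, C1 carries the ethoxymethyl group, and C8 at the end of the triple bond carries a hydrogen.

What must happen? C7-C1 and O2-C8 form, C7-N3 drops to a single bond, and C1-C8 drops to a double bond. The transition state has C7, C1, C8, O2 and N3 in a ring of five atoms. The step drawn here, read from left to right, is a 1,3-dipolar cycloaddition of a nitrone to an alkyne.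

From the structures one would expect the methyl group on C7 to slow the approach. The forecaster reasoned that the ethoxymethyl group would activate the triple bond only weakly. It expected both features to push the barrier up. The forecaster expected the step to run downhill since a weak pi bond of the triple bond is consumed. It expected the remaining nitrogen-oxygen single bond and the new bicyclic system to temper that gain.

So how high is the barrier? Unless something else is named, an energy here is an electronic energy at ωB97M-V/def2-TZVP on geometries from B3LYP-D3(BJ)/def2-SVP in the gas phase and a barrier is counted from the separated molecules. For this saddle point the calculation gives a 13.7 kcal/mol barrier at ωB97M-V/def2-TZVP//B3LYP-D3(BJ)/def2-SVP in the gas phase, in electronic energy, above the separated molecules. The blind forecast of 22.0 kcal/mol for the barrier in electronic energy above the separated molecules at ωB97M-V/def2-TZVP//B3LYP-D3(BJ)/def2-SVP in the gas phase was 8.3 kcal/mol too high.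

That is one number among several, so take the kinds of energy in turn. Add zero-point energy and you have a 15.0 kcal/mol barrier at ωB97M-V/def2-TZVP//B3LYP-D3(BJ)/def2-SVP in the gas phase, in electronic energy with zero-point energy, above the separated molecules. Enthalpy comes next, with a 14.4 kcal/mol barrier at ωB97M-V/def2-TZVP//B3LYP-D3(BJ)/def2-SVP in the gas phase, in enthalpy, above the separated molecules. Free energy brings a 28.0 kcal/mol barrier at ωB97M-V/def2-TZVP//B3LYP-D3(BJ)/def2-SVP in the gas phase, in free energy (harmonic, 1 atm), above the separated molecules.

What about the soft vibrations? The treatment of low modes after Grimme gives each vibration an entropy between that of a harmonic oscillator and that of a free rotor, the closer to the rotor the softer the vibration, while zero-point energy and enthalpy stay harmonic. Applied here, it yields a 28.8 kcal/mol barrier at ωB97M-V/def2-TZVP//B3LYP-D3(BJ)/def2-SVP in the gas phase, in free energy (low modes after Grimme, 1 atm), above the separated molecules. Now change the standard state, and you read a 26.1 kcal/mol barrier at ωB97M-V/def2-TZVP//B3LYP-D3(BJ)/def2-SVP in the gas phase, in free energy (harmonic, 1 M), above the separated molecules. The low-mode treatment on that standard state yields a 26.9 kcal/mol barrier at ωB97M-V/def2-TZVP//B3LYP-D3(BJ)/def2-SVP in the gas phase, in free energy (low modes after Grimme, 1 M), above the separated molecules.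

And where do you start counting? The two partners also form a complex, and from that zero the calculation has a 21.3 kcal/mol barrier at ωB97M-V/def2-TZVP//B3LYP-D3(BJ)/def2-SVP in the gas phase, in electronic energy, above the complex of the two partners. On the same zero, free energy brings a 23.8 kcal/mol barrier at ωB97M-V/def2-TZVP//B3LYP-D3(BJ)/def2-SVP in the gas phase, in free energy (harmonic, 1 M), above the complex of the two partners.

Where does the step lead? The path has a -36.6 kcal/mol reaction energy at B3LYP-D3(BJ)/def2-SVP in the gas phase, in electronic energy, between the minima at the two ends of the path. The path also has a -39.5 kcal/mol reaction energy at ωB97M-V/def2-TZVP//B3LYP-D3(BJ)/def2-SVP in the gas phase, in electronic energy, between the minima at the two ends of the path. The step has a -48.7 kcal/mol reaction energy at ωB97M-V/def2-TZVP//B3LYP-D3(BJ)/def2-SVP in the gas phase, in electronic energy, between the separate, relaxed molecules of the two sides. The blind forecast of -30.0 kcal/mol for the reaction energy in electronic energy between the separate, relaxed molecules of the two sides at ωB97M-V/def2-TZVP//B3LYP-D3(BJ)/def2-SVP in the gas phase was 18.7 kcal/mol too high.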